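Bonds to make and break, by label, in `CO[C:1]1=[CH:8][C:5](=O)[C@H:3]1C1CC1>>CO/[C:1]([CH:8]=[C:5]=O)=[CH:3]/C1CC1`. C5-C3 breaks. C5-C8 rises to a double bond, C1-C3 rises to a double bond, and C8-C1 drops to a single bond. So one bond is lost outright, nothing forms between atoms that were unbonded, and the other three changes fall between neighbours that are already joined.

Now the reactant, slowly. It is a cyclobutenone: a four-membered carbocycle holding a ketone and an alkene. Walking round it: C1 carries the methoxy group and is double-bonded to C8; C8 carries one hydrogen and is joined to the carbonyl carbon C5; C5 is joined to C3; C3 carries a hydrogen and the cyclopropyl group and is bonded back to C1. C3 is the one stereocentre drawn in the reactant.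

Arrow bookkeeping for the ring opening, two electron pairs: the pair of C5-C3 moves into C1-C3, and the pi pair of C8-C1 moves into C5-C8. Every atom keeps a proper valence that way, and no formal charge appears on either side.

The product is an open chain, a vinylketene. C5 now has double bonds to both C8 and its oxygen, which makes it the ketene carbon. C1 still carries the methoxy group, and C3 is now an alkene carbon with one hydrogen and the cyclopropyl group, so the stereocentre is gone. The drawn alkene has a defined geometry, with methoxy on C1 and cyclopropyl on C3 trans across C1-C3.

The carbonyl oxygen stays on C5 and is doubly bonded on both sides. The methoxy group is drawn unchanged, and the three-membered ring of the cyclopropyl group is drawn intact.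

How high is the saddle point between these two structures, and how far does that height differ from one setting to another?

No structure was relaxed in a solvent: each number there rests on single points at the gas-phase geometries and is set against the gas phase; energies are electronic, at B3LYP-D3(BJ)/def2-SVP, the barrier counted from the minimum at the reactant end of the path; 0.5 kcal/mol or less counts as about the same. The calculation finds a barrier of 26.7 kcal/mol in the gas phase for this ring opening. With the conductor-like model, acetonitrile raises the barrier by 2.4 kcal/mol; toluene raises it by 1.3 kcal/mol. With SMD, acetonitrile raises the barrier by 2.6 kcal/mol; toluene raises it by 1.6 kcal/mol. For each solvent the two continuum models, the conductor-like one and SMD, give barriers within 0.5 kcal/mol of each other. Charges are IAO charges. The labelled atoms are the carbons of the drawn cyclobutenone, C1, C3, C5 and C8, and the bonds that change at them are C5-C3, C5-C8, C1-C3 and C8-C1. Signs aside, the labelled atoms bear 0.18 e more charge at the transition state than at the reactant end of the path. Take 100 steps computed alike whose labelled atoms bear over 0.10 e more charge, signs aside, at the transition state: acetonitrile in the conductor-like model lowers the barrier in 64 of them, leaves it about the same in 20 and raises it in 16; this step is among the 16 with the higher barrier; in SMD acetonitrile raises this step's barrier.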